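`CC(=O)N(C)c1cc[c:1](-[c:9]2[n:5][o:6][c:8](=O)[o:4]2)cn1`

C1-N5 forms. C1-C9, N5-O6 and C8-O4 break. Each of these bonds joins atoms labelled in the reaction as drawn: `CC(=O)N(C)c1cc[c:1](-[c:9]2[n:5][o:6][c:8](=O)[o:4]2)cn1>>CC(=O)N(C)c1cc[c:1]([N:5]=[C:9]=[O:4])cn1.O=[C:8]=[O:6]`.

The step drawn here, read from left to right, is a loss of carbon dioxide from a dioxazolone to an isocyanate (the Lossen type).

What stands on the reactant side? One molecule: a pyridine ring with two substituents, a dioxazolone and an amide nitrogen that bears a methyl group and an acetyl group. The dioxazolone is a five-membered ring.

How are the reacting atoms joined there? The pyridine carbon C1 is bonded to C9 of the dioxazolone. N5 is bonded to O6, and O4 to C8. C8 also bears O6 and a carbonyl oxygen that has no label.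

What else sits at C1? The ring nitrogen of the pyridine stands meta to C1, and the ring carbon that bears the amide nitrogen stands para to it.

What stands on the product side? Two molecules. One is the isocyanate, in which the same pyridine carbon C1 bears N5, and C9 and O4 complete the isocyanate group. The other is carbon dioxide, made up of C8, O6 and the unlabelled oxygen.

Which bonds differ between the two sides? C1-N5 is the new bond, joining the pyridine carbon to nitrogen. C1-C9 breaks, N5-O6 breaks and C8-O4 breaks. C9-O4 rises to a double bond in the isocyanate group, and O6-C8 rises to a double bond in carbon dioxide.

Everything here is at B3LYP-D3(BJ)/def2-SVP in the gas phase, the geometries and harmonic frequencies too; each reaction energy is the difference between the separate, relaxed molecules of the two sides: what the product side has, less what the reactant side has; throughout this class one molecule becomes two.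

A correction of -2.6 kcal/mol leads from this step's reaction energy of -40.4 kcal/mol in electronic energy to -43.0 kcal/mol with zero-point energy.

The correction is a change in zero-point energy, the energy that every vibration keeps even at absolute zero: where one molecule splits, some of its vibrations turn into translation and rotation of the two parts, which takes from the product side's zero-point energy.

For the 8,144 computed steps of whatever class in which one molecule becomes two, the largest with 24 non-hydrogen atoms, the median of the corrections is -3.8 kcal/mol and four in five fall between -5.0 kcal/mol and -2.4 kcal/mol; for any such step of a class not counted here: take 3.8 kcal/mol off its electronic reaction energy; margin 1.4 kcal/mol.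

Among 256 counted steps of this class the median correction is -2.6 kcal/mol; -2.8 kcal/mol to -2.5 kcal/mol holds four in five; this step lies inside that range.

The reaction energy with zero-point energy of a further step of this class is estimated by its electronic reaction energy less 2.6 kcal/mol, the margin being 0.2 kcal/mol (how far that range reaches from its median); a margin here is on the correction alone, not on the reaction energy's own accuracy.

For this step the coarser estimate is -44.2 kcal/mol, the computed value -43.0 kcal/mol: 1.2 kcal/mol away, inside the coarser rule's margin of 1.4 kcal/mol.

The class's rule on this step: -40.4 kcal/mol less 2.6 kcal/mol gives -43.0 kcal/mol, which is the computed value to the tenth; here the class's rule comes nearer.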